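`N#Cc1cccc([N:8]=[N+:6]=[N-:1])c1.CO/[CH:9]=[CH:2]/C#N`

N8-C9 and N1-C2 are the two bonds that have to form in `N#Cc1cccc([N:8]=[N+:6]=[N-:1])c1.CO/[CH:9]=[CH:2]/C#N>>CO[C@H:9]1[N:8](c2cccc(C#N)c2)[N:6]=[N:1][C@@H:2]1C#N`. No bond has to break outright. N8-N6 drops to a single bond, and C9-C2 drops to a single bond. The product is a ring of five atoms. As drawn, from left to right, this step is a 1,3-dipolar cycloaddition of an azide to an alkene. Partner A is `N#Cc1cccc([N:8]=[N+:6]=[N-:1])c1`, which bears N1, N6 and N8, and partner B is `CO/[CH:9]=[CH:2]/C#N`, which bears C2 and C9.

What sits on the reacting atoms? C9 bears a methoxy group, C2 bears a cyano group, and N8 bears a benzene ring with a cyano group of its own. The drawing stops there, and several things remain open. Do the new bonds form in a single stage, or is there an intermediate between them? Does one partner hand charge to the other? Which partner pays for the bending? Each of these needs its own number.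

What does the saddle point look like? The optimised structure has N8-C9 at 2.10 Å and N1-C2 at 2.10 Å at the transition state. There the reacting atoms form a ring of five atoms. A length is one measure, and a sceptic wants a second one beside it: the bond orders are of Wiberg's kind, in the IAO basis and the charges are IAO charges, at B3LYP-D3(BJ)/def2-SVP. How far has each new bond come? N8-C9 has covered 35% of the way to its product bond order at the transition state, and N1-C2 has covered 41% of the way to its product bond order. And what of N8-N6 and C9-C2? The calculation has an N8-N6 bond order of 1.37 and a C9-C2 bond order of 1.33.

Where does this place the saddle point between the two ends, and is there a stop on the way? The transition state is early, and along the path the bonds change in one stage.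

How high is the pass? The setting, unless another is named: free energy (low modes after Grimme, 1 atm), ωB97M-V/def2-TZVP//B3LYP-D3(BJ)/def2-SVP, the gas phase, with a barrier measured from the separated molecules. The climb comes out as a barrier of 36.0 kcal/mol above the separated molecules, in free energy (low modes after Grimme, 1 atm) at ωB97M-V/def2-TZVP//B3LYP-D3(BJ)/def2-SVP in the gas phase.

Which partner gives charge to the other on the way up? Partner B has given up 0.11 e of charge at the transition state, and partner A has taken up 0.11 e of charge at the transition state. What do the frontier orbitals say about the two possible pairings? The gap from the HOMO of partner A to the LUMO of partner B at B3LYP-D3(BJ)/def2-SVP, 6.0 eV, is larger than the gap from the HOMO of partner B to the LUMO of partner A at B3LYP-D3(BJ)/def2-SVP, 5.1 eV.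

What does the bending cost each partner, and how much comes back once they interact? The 25.0 kcal/mol of electronic energy to distort partner A, the 10.2 kcal/mol of electronic energy to distort partner B and the electronic interaction energy of -19.4 kcal/mol between them add up to the barrier of 15.8 kcal/mol in electronic energy above the separated molecules at B3LYP-D3(BJ)/def2-SVP in the gas phase.

Where does the step end? The path closes with a -5.4 kcal/mol reaction energy between the separate, relaxed molecules of the two sides, in free energy (low modes after Grimme, 1 atm) at ωB97M-V/def2-TZVP//B3LYP-D3(BJ)/def2-SVP in the gas phase.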